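Question: for the addition of `CO[B:5]([CH2:6]/[CH:2]=[CH:9]/Cl)OC` to `C[CH:1]=[O:3]`, how high is the barrier, how long are the changing bonds at the transition state, and where along the reaction does that transition state lie?

The forecaster could see the two drawn reactants, the drawn product `[CH2:6]=[CH:2][C@H:9](Cl)[C@@H:1](C)[O:3][B:5](OC)OC`, the list of bonds that change, and the chair shape of the six-membered ring made by the reacting atoms. It could not see any energy, length or bond order. The drawn structures say what has to happen. C9-C1 forms and B5-O3 forms, while C6-B5 breaks. C2-C6 rises to a double bond, C9-C2 drops to a single bond, and O3-C1 drops to a single bond. For the naming, partner A is `CO[B:5]([CH2:6]/[CH:2]=[CH:9]/Cl)OC`, which bears C2, B5, C6 and C9, and partner B is `C[CH:1]=[O:3]`, which bears C1 and O3.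

The forecaster reasoned that the two methoxy groups on boron feed lone-pair density into the empty boron orbital, and that this should raise the barrier. It thought that open-chain methoxy groups should still leave the barrier moderate. The forecaster argued that the chlorine on the attacking carbon should slow the carbon-carbon bond formation, and that the gain from a strong boron-oxygen bond would keep the step accessible. For the geometry, the forecaster pictured a boron-oxygen contact already made to a good degree. The carbon-carbon distance was expected to be still long. The carbon-boron bond was expected to be only stretched, since the forecaster thought that its cleavage trails the developing bonds. Weighing these three against each other, the forecaster concluded that the transition state should be central.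

Now the geometry of the optimised saddle point, which carries a single imaginary frequency of 325i cm-1. The new carbon-carbon contact comes out as a C9-C1 distance of 2.23 Å at the transition state, against a C9-C1 distance of 1.54 Å at the product end of the path. On this length, the blind forecast of 2.20 Å for C9-C1 at the transition state was 0.03 Å too short, which counts as a hit. The bond from boron to the methylene carbon starts with a C6-B5 distance of 1.59 Å at the reactant end of the path and shows a C6-B5 distance of 1.76 Å at the transition state. The forecast of 1.80 Å for C6-B5 was 0.04 Å too long, which counts as a hit. The third of the forming and breaking bonds has a B5-O3 distance of 1.55 Å.

How far each bond has come is a matter of bond orders, and bond orders are Wiberg bond orders in the IAO basis and charges are IAO charges, at B3LYP-D3(BJ)/def2-SVP. By this count C9-C1 has covered 33% of the way to its product bond order at the transition state, B5-O3 has covered 62% of the way to its product bond order and C6-B5 has covered 31% of the way to its product bond order. In the calculation on average the three forming and breaking bonds stand at 42% of their change in bond order. As to the place of the saddle point along the reaction, the blind forecast that the transition state would be central holds: this is a central transition state.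

What remains is the energy. As a convention, what follows is electronic energy at ωB97M-V/def2-TZVP on geometries from B3LYP-D3(BJ)/def2-SVP in the gas phase wherever nothing else is named, with each barrier counted from the complex of the two partners. The step ends with a reaction energy of -35.8 kcal/mol in electronic energy between the minima at the two ends of the path at ωB97M-V/def2-TZVP//B3LYP-D3(BJ)/def2-SVP in the gas phase. The climb to the chair saddle point is a barrier in electronic energy above the complex of the two partners at ωB97M-V/def2-TZVP//B3LYP-D3(BJ)/def2-SVP in the gas phase that comes to 13.5 kcal/mol. Set against that number, the blind forecast of 16.0 kcal/mol for the barrier in electronic energy above the complex of the two partners at ωB97M-V/def2-TZVP//B3LYP-D3(BJ)/def2-SVP in the gas phase was 2.5 kcal/mol too high.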